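The forecaster could see the structures and the bonds that change, but it could see no number of the calculation. The reaction as drawn is `[CH:6]#[N+:4][NH-:5].CN(C)C(=O)[C:9]1=[CH:7]CCC1>>CN(C)C(=O)[C@@:9]12CCC[C@@H:7]1[CH:6]=[N:4][NH:5]2`. The step drawn here, read from left to right, is a 1,3-dipolar cycloaddition of a nitrile imine to an alkene. Partner A is `[CH:6]#[N+:4][NH-:5]`, which bears N4, N5 and C6, and partner B is `CN(C)C(=O)[C:9]1=[CH:7]CCC1`, which bears C7 and C9.

Partner A is a short chain of three heavy atoms. C6 carries one hydrogen and a triple bond to N4, N4 bears the plus charge, and N5 bears the minus charge and one hydrogen. Partner B is a ring of five carbons with a double bond between C7 and C9. C7 carries one hydrogen, and C9 carries the dimethylamide group through its carbonyl carbon. The three remaining ring carbons are methylene groups. Two bonds must form, C6-C7 and N5-C9, while C7-C9 drops to a single bond and C6-N4 drops from a triple to a double bond. In the product, C6, N4, N5, C9 and C7 make up a new ring of five atoms, fused to the old carbon ring along C7-C9. C9 ends up with four neighbours and no hydrogen.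

From these drawings the forecaster reasoned that partner A would be a very reactive partner. It thought the amide on the alkene would keep the barrier low. The forecaster judged the amide a weaker activator than an ester or a nitrile. It also expected a cost from the ring alkene with its three substituents and from building a fully substituted centre at C9. The forecaster concluded that the barrier would come out of the balance between these pulls.

On the lengths, the forecaster pictured C6 as the nucleophilic end of the dipole and C7 as the electrophilic end of the alkene. It reasoned that this pairing would make C6-C7 the shorter of the two partial bonds. It expected N5-C9 to be appreciably longer because C9 would be the more substituted carbon and, it mistakenly thought, the electron-poorer one, though the amide in fact makes C7 the electron-poorer end of the alkene. The forecaster reasoned that trading two pi bonds for two sigma bonds should release a great deal of energy. It concluded that the transition state should be early, with long partial bonds.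

Turning to the calculation, what follows is electronic energy at ωB97M-V/def2-TZVP on geometries from B3LYP-D3(BJ)/def2-SVP in the gas phase, with each barrier counted from the separated molecules, wherever nothing else is named. Level after level on the same structures (the saddle point and the minima on both sides, from B3LYP-D3(BJ)/def2-SVP), the barrier in electronic energy above the separated molecules in the gas phase reads 2.3 kcal/mol at B3LYP-D3(BJ)/def2-SVP, 4.9 kcal/mol at PBE0-D3(BJ)/def2-TZVP, 9.2 kcal/mol at ωB97X-D/def2-TZVP and 6.5 kcal/mol at ωB97M-V/def2-TZVP. The blind forecast of 10.5 kcal/mol for the barrier in electronic energy above the separated molecules at ωB97M-V/def2-TZVP//B3LYP-D3(BJ)/def2-SVP in the gas phase was 4.0 kcal/mol too high. Over the whole step the calculation has a reaction energy that comes to -69.1 kcal/mol in electronic energy between the separate, relaxed molecules of the two sides at ωB97M-V/def2-TZVP//B3LYP-D3(BJ)/def2-SVP in the gas phase.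

The saddle point between the two sides carries a single imaginary frequency of 434i cm-1. The path runs in one stage. A yardstick for the partial bonds comes from the finished ring, with C6-C7 at 1.51 Å at the product end of the path and N5-C9 at 1.48 Å. On the carbon-carbon side of the ring being built, the optimised structure has C6-C7 at 2.26 Å at the transition state. The forecast of 2.20 Å for C6-C7 was 0.06 Å too short, which counts as a hit. Across the other gap, between the nitrogen and the ring carbon, the same structure shows N5-C9 at 2.38 Å. The forecast of 2.60 Å for N5-C9 was 0.22 Å too long.

The next question needs a scale, and here the bond orders are of Wiberg's kind, in the IAO basis and the charges are IAO charges, at B3LYP-D3(BJ)/def2-SVP. Charge crosses between the partners as well: partner A has given up 0.04 e of charge at the transition state, and partner B has taken up 0.04 e of charge at the transition state. The new bonds stand at a C6-C7 bond order of 0.31 at the transition state and an N5-C9 bond order of 0.24. Inside the partners the structure has a C6-N4 bond order of 2.12, a C7-C9 bond order of 1.56 and an N4-N5 bond order of 1.50. Measured against both ends of the path, C6-C7 has made 30% of its change in bond order, and N5-C9 has made 25% of its change in bond order. On average the two forming bonds stand at 28% of their change in bond order. The pair of new bonds shows a synchronicity of 0.90 at the transition state. The blind forecast that the transition state would be early holds: this is an early transition state.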